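`c1coc([N:6]=[C:7]=[N:4]c2ncco2)n1.[O:1]=[CH:9][OH:10]`

Notes to self on this step, for later. C7 sits between N6 and N4, drawn double to both, and each of those two nitrogens carries a ring. Each ring has five atoms, one of them oxygen and one nitrogen, and it is attached through the carbon between those two. On the partner, C9 carries a doubly bonded O1, a singly bonded O10 and one hydrogen, and H10 sits on O10. Drawn in full, the step is `c1coc([N:6]=[C:7]=[N:4]c2ncco2)n1.[O:1]=[CH:9][OH:10]>>c1coc([NH:6]/[C:7](=[N:4]/c2ncco2)[O:1][CH:9]=[O:10])n1`.

The step drawn here, read from left to right, is an addition of a carboxylic acid to a carbodiimide over a ring of six, giving the O-acylisourea.

Compare the two sides atom by atom. N6-H10 forms, C7-O1 forms and O10-H10 breaks, so H10 ends up on N6 and O1 ends up on C7. C9-O10 rises to a double bond. O1-C9 drops to a single bond, and N6-C7 drops to a single bond as well. That leaves C7 bonded to N6, N4 and O1 on the right-hand side, with the double bond now to N4 alone. C9 keeps its own hydrogen and now carries O1 and O10.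

Two conventions come in here, ahead of any number. Energies are given in electronic energy at B3LYP-D3(BJ)/def2-SVP in the gas phase and a barrier is counted from the complex of the two partners, unless something else is named. Charges are IAO charges and bond orders are Wiberg bond orders in the IAO basis.

Along the path, the atoms to watch are H10, N6, O10, C7 and O1: at 2% of the stretch of the path in which the bonds change, the electronic energy at B3LYP-D3(BJ)/def2-SVP in the gas phase is 5.8 kcal/mol above the complex of the two partners, with N6-H10 at 1.76 Å (bond order 0.11), C7-O1 at 2.42 Å (0.05), O10-H10 at 0.99 Å (0.73).

With H10 going from O10 to N6, where does the transition state lie? The transition state comes at 64% of the stretch of the path in which the bonds change. The climb to it comes out as a barrier that comes to 15.1 kcal/mol above the complex of the two partners, in electronic energy at B3LYP-D3(BJ)/def2-SVP in the gas phase. Right beside it stands a barrier that comes to 17.5 kcal/mol above the complex of the two partners, in electronic energy at ωB97M-V/def2-TZVP//B3LYP-D3(BJ)/def2-SVP in the gas phase. The same five atoms, H10, N6, O10, C7 and O1, are the ones to read there: at 64% of the stretch of the path in which the bonds change, the electronic energy at B3LYP-D3(BJ)/def2-SVP in the gas phase is 15.1 kcal/mol above the complex of the two partners, with N6-H10 at 1.41 Å (bond order 0.33), C7-O1 at 1.80 Å (0.45), O10-H10 at 1.11 Å (0.52). The path goes on beyond the point at 64% of that stretch: the energy there is still 23.1 kcal/mol above the minimum at the product end of the path. The step as a whole has a -8.0 kcal/mol reaction energy between the minima at the two ends of the path, in electronic energy at B3LYP-D3(BJ)/def2-SVP in the gas phase.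

Do N6-H10 and O10-H10 change one after the other, or in one motion? Along the path N6-H10 and O10-H10 change together. And how do C7-O1 and N6-H10 go? Along the path C7-O1 and N6-H10 change together. And C7-O1 with O10-H10? Along the path C7-O1 and O10-H10 change together.

By what share of the stretch has each drawn bond made half of its change? N6-H10 has made half of its change by 68% of the stretch of the path in which the bonds change, C7-O1 has made half of its change by 66% of that stretch, and O10-H10 has made half of its change by 69% of that stretch.

At the transition state, how do N6-H10 and O10-H10 compare? N6-H10 and O10-H10 are about equally far along at the transition state. How far have the bond changes come on average at the transition state? Judged by how far the bond changes have come at the transition state, 39% on average (under 40% early, over 60% late), the transition state is early; the per cent of the stretch says where it lies on the way, which is another measure.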